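What has to be made and what has to be broken in `FC(F)(F)[C:8](=[CH2:9])[N-:5][N+:6]#[C:4]c1cccc(Cl)c1>>FC(F)(F)[C:8]1=[N:5][N:6]=[C:4](c2cccc(Cl)c2)[CH2:9]1`? One new bond is drawn, C4-C9, and it joins C4, the carbon that carries the chlorophenyl group, to the methylene end C9. No bond is drawn as broken outright. The other drawn changes are changes of order: N5-C8 rises to a double bond, C8-C9 drops to a single bond, and C4-N6 is drawn triple on the left and double on the right. The right-hand structure has a five-membered ring of C4, C9, C8, N5 and N6, with the trifluoromethyl group on C8.

The step drawn here, read from left to right, is a 1,5-electrocyclisation of an N-vinyl nitrile imine.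

What has to be known next? A sceptic asks where the structures come from. The saddle point and the minima on both sides were optimised at B3LYP-D3(BJ)/def2-SVP in the gas phase, and every other level here is a single-point energy on those structures. How high is the barrier at the level of the optimisation? What do the other levels give for the same structures? How far apart do the numbers stand?

For what follows, energies are given in electronic energy at B3LYP-D3(BJ)/def2-SVP in the gas phase and a barrier is counted from the reactant at its lowest located minimum, unless something else is named. The calculation puts the step at a 19.6 kcal/mol barrier above the reactant at its lowest located minimum, in electronic energy at B3LYP-D3(BJ)/def2-SVP in the gas phase. A second level returns an 18.6 kcal/mol barrier above the reactant at its lowest located minimum, in electronic energy at B3LYP/6-31G(d)//B3LYP-D3(BJ)/def2-SVP in the gas phase. A third level yields a 20.8 kcal/mol barrier above the reactant at its lowest located minimum, in electronic energy at B3LYP/def2-SVP//B3LYP-D3(BJ)/def2-SVP in the gas phase. The remaining level brings a 17.8 kcal/mol barrier above the reactant at its lowest located minimum, in electronic energy at B3LYP-D3(BJ)/def2-TZVP//B3LYP-D3(BJ)/def2-SVP in the gas phase.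

What about the far end of the path, the product set against the reactant? The step has a -36.7 kcal/mol reaction energy between the reactant and the product, each at its lowest located minimum, in electronic energy at B3LYP-D3(BJ)/def2-SVP in the gas phase. The second level gives a -39.5 kcal/mol reaction energy between the reactant and the product, each at its lowest located minimum, in electronic energy at B3LYP/6-31G(d)//B3LYP-D3(BJ)/def2-SVP in the gas phase. The third level comes to a -35.4 kcal/mol reaction energy between the reactant and the product, each at its lowest located minimum, in electronic energy at B3LYP/def2-SVP//B3LYP-D3(BJ)/def2-SVP in the gas phase. The remaining level returns a -37.5 kcal/mol reaction energy between the reactant and the product, each at its lowest located minimum, in electronic energy at B3LYP-D3(BJ)/def2-TZVP//B3LYP-D3(BJ)/def2-SVP in the gas phase.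

How far does each barrier stand from the one at the level of the optimisation? Taking the levels in the same order, from B3LYP-D3(BJ)/def2-SVP to B3LYP/6-31G(d)//B3LYP-D3(BJ)/def2-SVP the barrier, counted from the reactant at its lowest located minimum, moves by 1.0 kcal/mol: the two values count as about the same; both barriers are in electronic energy in the gas phase. Next, from B3LYP-D3(BJ)/def2-SVP to B3LYP/def2-SVP//B3LYP-D3(BJ)/def2-SVP the barrier, counted from the reactant at its lowest located minimum, rises by 1.2 kcal/mol; both barriers are in electronic energy in the gas phase. Finally, from B3LYP-D3(BJ)/def2-SVP to B3LYP-D3(BJ)/def2-TZVP//B3LYP-D3(BJ)/def2-SVP the barrier, counted from the reactant at its lowest located minimum, falls by 1.8 kcal/mol; both barriers are in electronic energy in the gas phase. Outside that comparison, ωB97M-V/def2-TZVP, which benchmarks usually find more accurate, gives this step a reaction energy of -48.8 kcal/mol on the same geometries. ωB97M-V/def2-TZVP also gives this step a barrier of 14.9 kcal/mol, though there it is not clearly the better level.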